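What happens to the bonds in `C/[C:4](CC#N)=[S+:6]\[O-:5].FC(F)(F)[C:8]#[CH:7]>>C[C@@:4]1(CC#N)[S:6][O:5][C:8](C(F)(F)F)=[CH:7]1`, and how high is the barrier of this step?

Start with the ring of atoms in which the bonds change: at the saddle point, the reacting atoms C4, S6, O5, C8 and C7 form a ring of five. As drawn, from left to right, this step is a 1,3-dipolar cycloaddition of a sulfine (a thiocarbonyl oxide) to an alkyne.

Take the two molecules in turn. The sulfine has a chain of three reacting atoms. C4 is joined to S6 by a double bond, S6 bears a formal positive charge, and a single bond links S6 to O5, which bears a formal negative charge. Beyond the chain, C4 carries two groups: a methyl group and a methylene group that bears a cyano group. Neither of these groups has a bond that changes.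

The alkyne is terminal, and its two reacting atoms are joined by a triple bond. C7 carries a hydrogen atom, while C8 carries a trifluoromethyl group. The two ends of the alkyne therefore differ, and the drawn product tells us which end meets which end of the sulfine: the hydrogen-bearing C7 meets C4, and the trifluoromethyl-bearing C8 meets O5.

Two bonds form, C4-C7 and O5-C8. C4-S6 drops to a single bond, and C7-C8 drops to a double bond. S6-O5 is drawn as a single bond on both sides of the arrow.

The product is a neutral five-membered ring in which sulfur and oxygen are neighbours. Its formal charges are gone, and C4 is now a stereocentre, drawn as one enantiomer, bearing S6 and C7 alongside its two groups. The ring keeps one double bond, between the hydrogen-bearing C7 and C8, which now bears O5 and the trifluoromethyl group.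

In this class two molecules meet at the saddle point; level, geometries and harmonic frequencies: B3LYP-D3(BJ)/def2-SVP; ideal gases, 298.15 K, 1 atm each; barriers count from the separated molecules. A Gibbs free energy of activation adds to the electronic barrier the changes in zero-point energy, thermal enthalpy and, times minus the temperature, entropy. The barrier goes from 12.7 kcal/mol in electronic energy to 26.3 kcal/mol in free energy: by +13.6 kcal/mol. The entropy term alone comes to +13.2 kcal/mol: at the saddle point two molecules move as one unit, and free motion has turned into vibration. 615 reactions counted for the class: a median correction of +13.8 kcal/mol, four in five between +12.6 kcal/mol and +15.3 kcal/mol; here it lies inside that range. A margin of 1.5 kcal/mol around the electronic barrier plus 13.8 kcal/mol took in at least four in five of these reactions: keep it for a further reaction. This reaction's own sum, 26.5 kcal/mol, misses the computed 26.3 kcal/mol by 0.2 kcal/mol: inside the margin. Oxidised sulfur needs a larger basis than def2-SVP. With the geometries unchanged, a better level, ωB97M-V/def2-TZVP, gives this step an electronic barrier of 21.9 kcal/mol.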